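Question: how high is the barrier of the step `C[n:1]1[n:4][n:2][c:7](-c2ccc(-c3ccco3)o2)[n:6]1>>C[N-:1][N+:6]#[C:7]c1ccc(-c2ccco2)o1.[N:4]#[N:2]`, how long are the two breaking bonds at its transition state, and where on the path does that transition state stand?

The forecaster pictured the reactant ring as a stabilised heterocycle and the products as a high-energy dipole plus dinitrogen. As drawn, from left to right, this step is a loss of dinitrogen from a 2,5-disubstituted tetrazole to a nitrile imine.

The drawing gives the atoms. The five-membered ring runs N1, N4, N2, C7, N6 and back to N1. N1 carries the methyl group, and C7 carries a furan ring that bears a second furan ring. Two ring bonds break, C7-N2 and N1-N4. N4 and N2 leave as dinitrogen, and N1, N6 and C7 stay joined as a chain, with a formal negative charge on N1 and a formal positive charge on N6.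

The energy comes up for judgement next. The forecaster concluded that the step would be clearly uphill. The forecaster reasoned that the furyl substituent would conjugate with the emerging carbon-nitrogen multiple bond and would lower the cost of opening the ring. From that balance the forecaster inferred a figure for the barrier.

The two lengths need a separate argument. The forecaster argued, mistakenly, that the carbon-nitrogen ring bond would be weaker than the nitrogen-nitrogen one; in such a ring the nitrogen-nitrogen bond is normally the weaker of the two. The forecaster reasoned that the furyl donor would assist the cleavage of C7-N2. It expected the greater stretch at the transition state in C7-N2 and the lesser in N1-N4.

The place of the transition state on the path was the last matter. The forecaster reasoned that a strongly uphill step should give a transition state resembling the products more than the reactant, and it concluded that the position would be late.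

Now for the calculation. Throughout, energies are given in electronic energy at ωB97M-V/def2-TZVP//B3LYP-D3(BJ)/def2-SVP in the gas phase, unless something else is named, and a barrier is counted from the minimum at the reactant end of the path. The saddle point on this path has a single imaginary frequency of 431i cm-1, and along the path the bonds change in one stage. The step as a whole comes with a reaction energy of 23.6 kcal/mol in electronic energy between the minima at the two ends of the path at ωB97M-V/def2-TZVP//B3LYP-D3(BJ)/def2-SVP in the gas phase. For the climb to the saddle point, the calculation gives a barrier in electronic energy above the minimum at the reactant end of the path at ωB97M-V/def2-TZVP//B3LYP-D3(BJ)/def2-SVP in the gas phase that comes to 51.2 kcal/mol. The blind forecast of 40.0 kcal/mol for the barrier in electronic energy above the minimum at the reactant end of the path at ωB97M-V/def2-TZVP//B3LYP-D3(BJ)/def2-SVP in the gas phase came out 11.2 kcal/mol too low.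

The geometry comes next. The optimised structures have C7-N2 at 1.36 Å at the reactant end of the path and C7-N2 at 1.81 Å at the transition state. The forecast of 2.05 Å for C7-N2 came out 0.24 Å too long. The second ring bond that breaks appears as N1-N4 at 1.33 Å at the reactant end of the path and N1-N4 at 2.09 Å at the transition state. The forecast of 1.78 Å for N1-N4 came out 0.31 Å too short.

What remains is the electronic look of the saddle point. Here charges are IAO charges and bond orders are Wiberg bond orders in the IAO basis, at B3LYP-D3(BJ)/def2-SVP. On N1 the computed structures carry a charge of 0.15 e on N1 at the reactant end of the path and a charge of -0.15 e on N1 at the transition state. On N2, one of the two atoms of the departing dinitrogen, the pair is a charge of -0.22 e on N2 at the reactant end of the path and a charge of -0.07 e on N2 at the transition state. The two ring bonds that break show a bond order of 0.53 for C7-N2 and a bond order of 0.37 for N1-N4. Around them the saddle point has a bond order of 1.81 for C7-N6, a bond order of 2.48 for N4-N2 and a bond order of 1.42 for N6-N1.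

How far along the path do these numbers place the structure? C7-N2 has covered 60% of the way to its product bond order, and N1-N4 has covered 72% of the way to its product bond order. On average the two breaking bonds stand at 66% of their change in bond order, with a synchronicity of 0.91 at the transition state. The blind forecast that the transition state would be late holds: the saddle point is late.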